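Take the reaction as drawn for the 3,5-difluorophenyl member, `O=[c:3]1[o:1][c:7](-c2ccc(-c3cc(F)cc(F)c3)o2)[n:5][s:6]1>>O=[C:3]=[O:1].Fc1cc(F)cc(-c2ccc([C:7]#[N+:5][S-:6])o2)c1`, and read the groups off it. C7 carries a furan ring and has O1 and N5 as its ring neighbours, and C3 carries the doubly bonded oxygen between O1 and S6. What must happen? C7-O1 breaks and S6-C3 breaks, so carbon dioxide leaves from C3 and O1, and the chain of C7, N5 and S6 remains on the furan. Now compare `Cc1ccc(-[c:7]2[n:5][s:6][c:3](=O)[o:1]2)o1`, the methyl member, which has the same labels. What has been changed? One group, on the furan carbon that flanks the furan oxygen on the side away from C7: a 3,5-difluorophenyl group in one member, a methyl group in the other. How close does it stand to the reacting atoms? You will find it on no atom that loses a bond and next to none of them, with the furan between it and C7.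

What should a group out there do? The forecaster pictured positive charge on C7 and on the furan at the transition state. Anything that pushes electron density through the furan toward C7 should stabilize that polarized transition state and lower the barrier. The forecaster reasoned that a methyl group would push density this way. The two fluorines of the aryl group should pull density away from the furan. The forecaster expected the methyl member to have the lower barrier, and it guessed a figure for the gap.

Barriers are counted from the reactant at its lowest located minimum; unless something else is named they are given in electronic energy, in the gas phase, at ωB97M-V/def2-TZVP//B3LYP-D3(BJ)/def2-SVP. On the direction of the effect, the blind forecast that the methyl member would have the lower barrier holds: the barrier in electronic energy above the reactant at its lowest located minimum at ωB97M-V/def2-TZVP//B3LYP-D3(BJ)/def2-SVP in the gas phase for the 3,5-difluorophenyl member, 43.9 kcal/mol, is higher than that for the methyl member, 42.3 kcal/mol. As for the size, the blind forecast of 1.2 kcal/mol for the gap by which the methyl member would lie below the other, both barriers taken in electronic energy above the reactant at its lowest located minimum at ωB97M-V/def2-TZVP//B3LYP-D3(BJ)/def2-SVP in the gas phase, came out 0.4 kcal/mol too small, which counts as a hit. Member against member, the barrier in electronic energy above the reactant at its lowest located minimum at ωB97M-V/def2-TZVP//B3LYP-D3(BJ)/def2-SVP in the gas phase of the methyl member lies 1.6 kcal/mol below that of the 3,5-difluorophenyl member.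

Now look inside each transition state. C7 is the atom that bears the furan. The bond to ask about next is C7-O1, and then S6-C3. Bond orders are Wiberg bond orders in the IAO basis and charges are IAO charges, at B3LYP-D3(BJ)/def2-SVP. How do those two bonds stand? C7-O1 is further along than S6-C3 at the transition state of the 3,5-difluorophenyl member. Turn now to the methyl member: at the transition state of the methyl member, S6-C3 is less advanced than C7-O1. And the position of the saddle point along the path? The transition state is late in both members. Set the two members side by side: the two members are about the same in the share of its change in bond order that C7-O1 has made, the share of its change in bond order that S6-C3 has made, the charge on C7, the charge on S6, the charge on C3 and the charge on O1, all at the transition state.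

Where does the step end? The reaction energy in electronic energy between the separate, relaxed molecules of the two sides at ωB97M-V/def2-TZVP//B3LYP-D3(BJ)/def2-SVP in the gas phase for the 3,5-difluorophenyl member, 22.2 kcal/mol, and that for the methyl member, 21.6 kcal/mol, are about the same. How far does the effect hang on the level? You can judge that for yourself: the barrier in electronic energy above the reactant at its lowest located minimum at B3LYP-D3(BJ)/def2-SVP in the gas phase for the 3,5-difluorophenyl member, 35.4 kcal/mol, and that for the methyl member, 34.7 kcal/mol, are about the same.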